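Exam question: for the reaction of the diazo compound `CC[C:8](=[N+:4]=[N-:3])C(=O)OC` with the alkyne `[CH:1]#[C:6]Br`, trace the path from the reactant end to the product end, and say where the transition state lies and how high the barrier stands.

The ring in which the bonds change has five atoms, C8, N4, N3, C6 and C1, and the reaction as drawn is `CC[C:8](C(=O)OC)=[N+:4]=[N-:3].Br[C:6]#[CH:1]>>CC[C@:8]1(C(=O)OC)[N:4]=[N:3][C:6](Br)=[CH:1]1`. As drawn, from left to right, this step is a 1,3-dipolar cycloaddition of a diazo compound to an alkyne.

In the diazo compound, C8 carries an ethyl group and the ester group and is joined to N4. N4 bears the formal plus charge, and N3, the terminal atom of the chain, bears the formal minus charge. In the alkyne, C6 carries the bromine and C1 carries the hydrogen. Two bonds form, C8-C1 and N3-C6, and they close the ring. The drawing therefore places the bromine on the ring carbon C6, next to N3, and leaves C8 with four bonds to carbon and nitrogen: to N4, to C1, to the ethyl group and to the ester group. C8-N4 drops to a single bond. C1-C6 is drawn triple in the alkyne and double in the ring. The drawn ring carries no formal charge, and it holds one double bond between N4 and N3 and another between C6 and C1. Two things are open: the place of the transition state on the path and the height of the barrier.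

Throughout, the level is B3LYP-D3(BJ)/def2-SVP in the gas phase and the energies are given in electronic energy, unless something else is named; a barrier is counted from the complex of the two partners. By bond order is meant the Wiberg bond order in the IAO basis, by charge the IAO charge.

Take the atom pairs of the two new bonds, C8-C1 and N3-C6: at 24% of the stretch of the path in which the bonds change the electronic energy at B3LYP-D3(BJ)/def2-SVP in the gas phase is 18.2 kcal/mol above the complex of the two partners, with C8-C1 at 2.32 Å (bond order 0.20), N3-C6 at 2.40 Å (0.17).

Where does the transition state lie? 32% of the stretch of the path in which the bonds change lies before the transition state.

How high is the barrier? The calculation gives a 19.1 kcal/mol barrier above the complex of the two partners, in electronic energy at B3LYP-D3(BJ)/def2-SVP in the gas phase. Beside it stands a 20.8 kcal/mol barrier above the complex of the two partners, in electronic energy at ωB97M-V/def2-TZVP//B3LYP-D3(BJ)/def2-SVP in the gas phase.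

How far have the bond changes come at the transition state? Judged by how far the bond changes have come at the transition state, 26% on average (under 40% early, over 60% late), the transition state is early; the per cent of the stretch says where it lies on the way, which is another measure. Along the path the bonds change in one stage.

Now C8-C1 and N3-C6 once more: at 96% of the stretch of the path in which the bonds change the electronic energy at B3LYP-D3(BJ)/def2-SVP in the gas phase is 31.3 kcal/mol below the complex of the two partners, with C8-C1 at 1.58 Å (bond order 0.95), N3-C6 at 1.58 Å (0.96).

Here, the path goes on beyond the point at 96% of that stretch: the energy there is still 11.8 kcal/mol above the minimum at the product end of the path. The whole path carries a -43.1 kcal/mol reaction energy between the minima at the two ends of the path, in electronic energy at B3LYP-D3(BJ)/def2-SVP in the gas phase.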